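I start with what is drawn. The nucleophile is `CC(C)(C)[O-:5]`: an oxygen with a formal negative charge, O5, on a carbon that carries three methyl groups. The electrophile is `COC[CH2:2][Br:9]`. Its C2 is a methylene carbon bonded to Br9, and the neighbouring carbon carries a methoxy group. Two bonds change. O5-C2 forms. C2-Br9 breaks. The products are the ether `COCCOC(C)(C)C` and `[Br-]`.

What would one expect for the height of the climb? The forecaster reasoned that a primary carbon should leave the back side of C2 open to attack. It reasoned that the three methyl groups of the alkoxide would press on the transition state and push the barrier up. The forecaster thought the neighbouring ether oxygen would make C2 somewhat easier to attack, which is probably mistaken, as a β-alkoxy group usually slows such a substitution in solution. Bromide was expected to leave readily. The forecaster argued that a polar medium would stabilise the compact charge of the alkoxide better than the spread-out charge at the saddle point, and that this would add to the barrier. For the reaction energy, the forecaster reasoned that a stronger bond would replace a weaker one and that a large anion would replace a basic one. It expected a clear release of energy, tempered by the stabilisation of the alkoxide in the medium.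

Now I need an energy, and I fix the convention: unless something else is named, an energy here is an electronic energy at ωB97M-V/def2-TZVP on geometries from B3LYP-D3(BJ)/ma-def2-SVP (with p functions on hydrogen) in a conductor-like polarizable continuum model of acetonitrile, and a barrier is counted from the separated molecules; the geometries were optimised in that medium too. For this saddle point I get a barrier in electronic energy above the separated molecules at ωB97M-V/def2-TZVP//B3LYP-D3(BJ)/ma-def2-SVP (with p functions on hydrogen) in a conductor-like polarizable continuum model of acetonitrile that comes to 5.2 kcal/mol. On the height of the climb, the blind forecast of 21.0 kcal/mol for the barrier in electronic energy above the separated molecules at ωB97M-V/def2-TZVP//B3LYP-D3(BJ)/ma-def2-SVP (with p functions on hydrogen) in a conductor-like polarizable continuum model of acetonitrile was 15.8 kcal/mol too high. The two sides of the equation are linked by a -53.0 kcal/mol reaction energy in electronic energy between the separate, relaxed molecules of the two sides at ωB97M-V/def2-TZVP//B3LYP-D3(BJ)/ma-def2-SVP (with p functions on hydrogen) in a conductor-like polarizable continuum model of acetonitrile. The blind forecast of -20.0 kcal/mol for the reaction energy in electronic energy between the separate, relaxed molecules of the two sides at ωB97M-V/def2-TZVP//B3LYP-D3(BJ)/ma-def2-SVP (with p functions on hydrogen) in a conductor-like polarizable continuum model of acetonitrile was 33.0 kcal/mol too high.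

Same saddle point, other kinds of energy. I go one at a time. Zero-point energy comes in: going from electronic energy to electronic energy with zero-point energy at B3LYP-D3(BJ)/ma-def2-SVP (with p functions on hydrogen) in a conductor-like polarizable continuum model of acetonitrile moves the barrier, counted from the separated molecules, by 0.4 kcal/mol, which counts as about the same. Then enthalpy: going from electronic energy to enthalpy at B3LYP-D3(BJ)/ma-def2-SVP (with p functions on hydrogen) in a conductor-like polarizable continuum model of acetonitrile moves the barrier, counted from the separated molecules, by 0.6 kcal/mol, which counts as about the same. Then free energy, where going from electronic energy to free energy (harmonic, 1 atm) at B3LYP-D3(BJ)/ma-def2-SVP (with p functions on hydrogen) in a conductor-like polarizable continuum model of acetonitrile raises the barrier, counted from the separated molecules, by 10.8 kcal/mol. With the low modes treated differently, the calculation has a barrier in free energy (low modes after Grimme, 1 atm) above the separated molecules at ωB97M-V/def2-TZVP//B3LYP-D3(BJ)/ma-def2-SVP (with p functions on hydrogen) in a conductor-like polarizable continuum model of acetonitrile that comes to 17.3 kcal/mol. The standard state of a free energy for dissolved species is the reference concentration assigned to each species, one mole per litre by convention, in place of the pressure of an ideal gas. On that footing the harmonic value is a barrier in free energy (harmonic, 1 M) above the separated molecules at ωB97M-V/def2-TZVP//B3LYP-D3(BJ)/ma-def2-SVP (with p functions on hydrogen) in a conductor-like polarizable continuum model of acetonitrile that comes to 14.1 kcal/mol. With the other handling of the low modes I read a barrier in free energy (low modes after Grimme, 1 M) above the separated molecules at ωB97M-V/def2-TZVP//B3LYP-D3(BJ)/ma-def2-SVP (with p functions on hydrogen) in a conductor-like polarizable continuum model of acetonitrile that comes to 15.5 kcal/mol.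

Last, I keep the geometries and change the level: the barrier in electronic energy above the separated molecules in a conductor-like polarizable continuum model of acetonitrile, always with the saddle point and the minima on both sides as optimised at B3LYP-D3(BJ)/ma-def2-SVP (with p functions on hydrogen), comes to 4.4 kcal/mol at B3LYP-D3(BJ)/ma-def2-SVP (with p functions on hydrogen), 5.7 kcal/mol at M06-2X/def2-TZVP, 4.3 kcal/mol at PBE0-D3(BJ)/def2-TZVP and 5.2 kcal/mol at ωB97M-V/def2-TZVP.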